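Notes to self on one ring-forming step, forecast against calculation. What the forecaster could see: the two drawn molecules, the list of bonds that change, and what was being asked. What it could not see: any energy, any length, any bond order from the calculation.

The structures, read as drawn. The whole step is `CC(C)(C)[N+:7](=[CH2:1])[O-:6].CS[C:2]#[CH:9]>>CS[C:2]1=[CH:9][CH2:1][N:7](C(C)(C)C)[O:6]1`. Partner A is `[CH2:1]=[N+:7]([O-:6])C(C)(C)C`, which bears C1, O6 and N7, and partner B is `[CH:9]#[C:2]SC`, which bears C2 and C9. In partner A the nitrogen N7 carries a tert-butyl group, a formal positive charge, a double bond to the methylene carbon C1 and a single bond to O6, which has the formal negative charge. In partner B the triple bond joins C2, which bears the methylthio group, to C9, which bears a hydrogen. The product `CS[C:2]1=[CH:9][CH2:1][N:7](C(C)(C)C)[O:6]1` is a five-membered ring. To get there, C1-C9 forms and O6-C2 forms. C1-N7 drops to a single bond. The triple bond of partner B ends as a double bond inside the ring.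

Now the retold reasoning. The forecaster reasoned that both new bonds would close in a single transition state, though to unequal extents. It thought the methylthio group on C2 would push electron density toward C9. The forecaster concluded that C9 should therefore be the nucleophilic end of the alkyne, and that C1 should be its natural partner. The bond from O6 to the sulfur-bearing carbon was expected to trail. So the carbon-carbon contact should be the shorter of the two at the transition state. On the energy side, the forecaster argued that the linear alkyne would have to bend, and that the donor group would help only somewhat. It also thought the tert-butyl group would add slightly to the climb. On the look of the transition state, the forecaster judged that both bonds would still be long while the ring shape would already be developed. It expected a central transition state.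

Geometry of the optimised saddle point comes next, where the reacting atoms form a ring of five atoms. The carbon-carbon contact shows a C1-C9 distance of 2.10 Å at the transition state, and the forecast of 2.22 Å for C1-C9 was 0.12 Å too long, which counts as a hit. For the oxygen end the structure has an O6-C2 distance of 2.31 Å; the forecast of 2.40 Å for O6-C2 was 0.09 Å too long, which counts as a hit.

How high is the climb? Convention before any energy: barriers are counted from the separated molecules; unless something else is named they are given in electronic energy, in the gas phase, at ωB97M-V/def2-TZVP//B3LYP-D3(BJ)/def2-SVP. At the geometry level alone the calculation finds a 5.3 kcal/mol barrier in electronic energy above the separated molecules at B3LYP-D3(BJ)/def2-SVP in the gas phase. With the refined energies the saddle point stands as an 11.4 kcal/mol barrier in electronic energy above the separated molecules at ωB97M-V/def2-TZVP//B3LYP-D3(BJ)/def2-SVP in the gas phase. The blind forecast of 17.0 kcal/mol for the barrier in electronic energy above the separated molecules at ωB97M-V/def2-TZVP//B3LYP-D3(BJ)/def2-SVP in the gas phase was 5.6 kcal/mol too high.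

How far have the bonds come at that point? A word on definitions: the bond orders are of Wiberg's kind, in the IAO basis and the charges are IAO charges, at B3LYP-D3(BJ)/def2-SVP. By that count, C1-C9 has covered 38% of the way to its product bond order at the transition state, and O6-C2 has covered 24% of the way to its product bond order. Pooling the two, on average the two forming bonds stand at 31% of their change in bond order. On where the saddle point lies along the path: the blind forecast that the transition state would be central does not hold: this is an early transition state.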